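The drawing sets an ester beside an oxygen radical: `O(C)c1cc(ccc1OC)C(=O)O[CH2:7][c:1]1nc(C)c(nc1C)C.c1cc2C([N:6]([O:8])C(c2cc1)=O)=O>>c1(cc(c(cc1)OC)OC)C(=O)O[CH:7][c:1]1c(nc(C)c(n1)C)C.C1([N:6](C(=O)c2c1cccc2)[OH:8])=O`. On the left stands the substrate `n1c(C)[c:1](nc(c1C)C)[CH2:7]OC(=O)c1ccc(c(c1)OC)OC`. Its ester oxygen carries the methylene carbon C7, which bears H7 and is joined to C1 of a ring with two nitrogens and three methyl groups. The acid half of the ester is a benzene ring with two methoxy groups. Its partner, the phthalimide oxyl `c1ccc2c(C([N:6]([O:8])C2=O)=O)c1`, has an unpaired electron on O8, which is bound to N6. On the right, C7 has lost H7 in `c1(ccc(c(c1)OC)OC)C(=O)O[CH:7][c:1]1c(nc(c(n1)C)C)C`, and the former H7 sits on O8 in `c12c(cccc2)C(=O)[N:6]([OH:8])C1=O`. C7-H7 breaks and H7-O8 forms.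

In kind, the step is a hydrogen atom transfer to the phthalimide N-oxyl radical.

The forecaster was shown the structures, the changing bonds, the method and what was asked, but no number. The forecaster pictured O8 as an electrophilic radical centre. It reasoned that the carbon radical left behind would spread into the ring through C1 and gain help from the lone pair on the ester oxygen. That should make the C7-H7 bond about as weak as a benzylic one, or slightly weaker. The forecaster expected the step to be close to thermoneutral, so the transition state should be fairly central. The forecaster reasoned that carbon-hydrogen bonds were intrinsically somewhat longer than oxygen-hydrogen bonds, and it expected C7-H7 to be stretched beyond H7-O8 at the saddle. Polar effects should work against the step. The forecaster argued that the radical would prefer an electron-rich hydrogen donor, while the electron-poor ring and the ester group would reduce the charge-transfer help. The methyl groups and the ester oxygen's lone pair should offset this only partly. The forecaster expected the two partners to stack, and it thought some of that attraction would be lost at the transition state. All this should put the barrier somewhat above that of the same radical taking hydrogen from a simple benzylic position.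

Gas-phase electronic energy is meant, counted from the partners' complex. Both energies and geometries rest on the neural network potential OrbMol v2. The potential imitates ωB97M-V/def2-TZVPD. A small network taught on similar steps at the potential's target DFT level corrected the electronic energies.

The step faces a 23.7 kcal/mol barrier. The blind forecast of 14.0 kcal/mol for the barrier was 9.7 kcal/mol too low. A single arrangement and conformer of the partners was followed, and a lower one may exist.

Now the bonds around the moving hydrogen. The bond from C7 into the ring has C7-C1 at 1.50 Å at the path's start, then a C7-C1 distance of 1.48 Å in the transition state, then a C7-C1 distance of 1.40 Å at the product end of the path. On the radical's side, the optimised structures have N6-O8 measuring 1.25 Å at the reactant end of the path, then an N6-O8 distance of 1.32 Å in the transition structure, then an N6-O8 distance of 1.36 Å at the end of the path.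

The breaking bond shows a C7-H7 length of 1.09 Å at the path's reactant end and a C7-H7 distance of 1.30 Å at the saddle point. The guess of 1.31 Å for C7-H7 was 0.01 Å too long. For the forming bond, the computation shows H7-O8 at 0.98 Å at the path's end and an H7-O8 distance of 1.25 Å at the saddle. The forecast of 1.21 Å for H7-O8 was 0.04 Å too short. The electronic energies contain no zero-point energy, while a hydrogen moves in this step. The drawing leaves out a hydrogen bond from the former H7 to a ring nitrogen (one bond from C1), present at the end.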